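`C[Si](C)(C)C/[CH:3]=[CH:7]\[O:8][CH2:9][CH:1]=[CH2:2]`

Six atoms carry all the change in this rearrangement: C3, C7, O8, C9, C1 and C2, which the calculation finds arranged as a chair at the saddle point. The reactant `C[Si](C)(C)C/[CH:3]=[CH:7]\[O:8][CH2:9][CH:1]=[CH2:2]` is an allyl vinyl ether whose vinyl terminus C3 bears a trimethylsilylmethyl group. As drawn, C3-C2 forms and O8-C9 breaks. Around them, C7-O8 rises to a double bond and C9-C1 rises to a double bond, while C3-C7 drops to a single bond and C1-C2 drops to a single bond. The product `C[Si](C)(C)C[C@@H:3]([CH2:2][CH:1]=[CH2:9])[CH:7]=[O:8]` is an aldehyde with a new stereocentre at C3.

How high is the saddle point, and by how much does the answer depend on the kind of energy, the level and the medium in which it is quoted? A convention comes before any figure: the level is ωB97M-V/def2-TZVP//B3LYP-D3(BJ)/def2-SVP in the gas phase and the energies are given in electronic energy, unless something else is named; a barrier is counted from the reactant at its lowest located minimum. Under that convention the rearrangement has a barrier of 31.7 kcal/mol in electronic energy above the reactant at its lowest located minimum at ωB97M-V/def2-TZVP//B3LYP-D3(BJ)/def2-SVP in the gas phase.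

The kind of energy is varied next. Zero-point energy is the vibrational energy that a molecule retains even in its lowest vibrational state. With it included, the computed figure is a barrier of 30.6 kcal/mol in electronic energy with zero-point energy above the reactant at its lowest located minimum at ωB97M-V/def2-TZVP//B3LYP-D3(BJ)/def2-SVP in the gas phase. The thermal terms then lead to a barrier of 30.1 kcal/mol in enthalpy above the reactant at its lowest located minimum at ωB97M-V/def2-TZVP//B3LYP-D3(BJ)/def2-SVP in the gas phase. The free energy is quoted as a barrier of 32.1 kcal/mol in free energy (harmonic, 1 atm) above the reactant at its lowest located minimum at ωB97M-V/def2-TZVP//B3LYP-D3(BJ)/def2-SVP in the gas phase. What does the treatment of the low modes do to it? That variant yields a barrier of 31.5 kcal/mol in free energy (low modes after Grimme, 1 atm) above the reactant at its lowest located minimum at ωB97M-V/def2-TZVP//B3LYP-D3(BJ)/def2-SVP in the gas phase. With the other standard state, the harmonic value is a barrier of 32.1 kcal/mol in free energy (harmonic, 1 M) above the reactant at its lowest located minimum at ωB97M-V/def2-TZVP//B3LYP-D3(BJ)/def2-SVP in the gas phase.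

The level of theory is the second variable, with the geometries kept as they are. Side by side, the barrier in electronic energy above the reactant at its lowest located minimum in the gas phase, always with the saddle point and the minima on both sides as optimised at B3LYP-D3(BJ)/def2-SVP, comes to 26.1 kcal/mol at B3LYP-D3(BJ)/def2-SVP, 23.8 kcal/mol at B3LYP-D3(BJ)/6-31G(d), 31.4 kcal/mol at M06-2X/6-31G(d), 31.8 kcal/mol at ωB97X-D/def2-TZVP and 31.7 kcal/mol at ωB97M-V/def2-TZVP. Against the level of the geometry itself, three shifts can be stated. Set against B3LYP-D3(BJ)/def2-SVP, B3LYP-D3(BJ)/6-31G(d)//B3LYP-D3(BJ)/def2-SVP lowers the barrier, counted from the reactant at its lowest located minimum, by 2.3 kcal/mol, both in electronic energy in the gas phase. Set against B3LYP-D3(BJ)/def2-SVP, M06-2X/6-31G(d)//B3LYP-D3(BJ)/def2-SVP raises the barrier, counted from the reactant at its lowest located minimum, by 5.3 kcal/mol, both in electronic energy in the gas phase. Set against B3LYP-D3(BJ)/def2-SVP, ωB97X-D/def2-TZVP//B3LYP-D3(BJ)/def2-SVP raises the barrier, counted from the reactant at its lowest located minimum, by 5.8 kcal/mol, both in electronic energy in the gas phase.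

The medium remains, and two solvents were each treated with two continuum models. For acetonitrile, going from the gas phase to a conductor-like polarizable continuum model of acetonitrile at B3LYP-D3(BJ)/def2-SVP, in electronic energy, moves the barrier, counted from the reactant at its lowest located minimum, by 1.0 kcal/mol, which counts as about the same. With the second model, going from the gas phase to the SMD (solvation model based on density) continuum model of acetonitrile at B3LYP-D3(BJ)/def2-SVP, in electronic energy, moves the barrier, counted from the reactant at its lowest located minimum, by 0.7 kcal/mol, which counts as about the same. For toluene, going from the gas phase to a conductor-like polarizable continuum model of toluene at B3LYP-D3(BJ)/def2-SVP, in electronic energy, moves the barrier, counted from the reactant at its lowest located minimum, by 0.5 kcal/mol, which counts as about the same. Finally, going from the gas phase to the SMD (solvation model based on density) continuum model of toluene at B3LYP-D3(BJ)/def2-SVP, in electronic energy, moves the barrier, counted from the reactant at its lowest located minimum, by 0.6 kcal/mol, which counts as about the same.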